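Start with the bonds in `C[C:9]1=[CH:3][C@H:10]2[C:7](=O)[O:5][C@@H:6]1[CH:4]=[C:2]2c1ccccn1>>C[c:9]1[cH:3][cH:10][c:2](-c2ccccn2)[cH:4][cH:6]1.O=[C:7]=[O:5]`: C10-C7 and C6-O5 have to break, and whatever has to be made is made between atoms that are already joined. As drawn, from left to right, this step is a retro-Diels-Alder loss of carbon dioxide from the bicyclic adduct of a 2-pyrone and an alkyne.

What is the reactant? Read it from its two bridgeheads, C10 and C6, each carrying one hydrogen. Three bridges of two atoms run between them. One is C3 and C9, joined by a double bond, with C3 on C10 and C9 on C6. A second is C2 and C4, also joined by a double bond, with C2 on C10 and C4 on C6. The third is C7 and O5, with C7 on C10 and O5 on C6; C7 also carries a carbonyl oxygen, so this bridge is a cyclic ester. Three six-membered rings share the two bridgeheads. What sits on the alkene carbons? C9 carries a methyl group and C3 a hydrogen; C2 carries a pyridine ring, joined through the carbon next to its nitrogen, and C4 a hydrogen.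

Which bonds change order? Cutting C10-C7 frees the ester bridge from C10, and cutting C6-O5 frees it from C6, so C7, O5 and the carbonyl oxygen leave as one unit. O5-C7 rises to a double bond, and that unit is carbon dioxide, with C7 doubly bound to both oxygens. The four ring bonds C10-C3, C10-C2, C9-C6 and C6-C4 gain double-bond character, and C3-C9 and C2-C4, double as drawn in the reactant, pass into the same ring as its other two bonds.

What is new in the products? The six carbons C10, C3, C9, C6, C4 and C2 now form a benzene ring, with C10 and C6 each bearing a hydrogen as their one substituent. The methyl group on C9 and the pyridine ring on C2 stand across that ring from each other.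

In this class one molecule passes through the saddle point; level, geometries and harmonic frequencies: B3LYP-D3(BJ)/def2-SVP; an ideal gas, 298.15 K, 1 atm; barriers count from the reactant at its lowest located minimum. A Gibbs free energy of activation adds to the electronic barrier the changes in zero-point energy, thermal enthalpy and, times minus the temperature, entropy. A correction of -1.8 kcal/mol leads from 14.9 kcal/mol in electronic energy to 13.1 kcal/mol in free energy. One molecule keeps its translation and nearly all its rotation: the entropy term alone comes to -0.2 kcal/mol. Four in five of 163 counted reactions of the class show a correction from -2.2 kcal/mol to -1.5 kcal/mol, median -1.9 kcal/mol; here it lies inside that range. For a further reaction of the class: its electronic barrier less 1.9 kcal/mol, margin 0.4 kcal/mol: enough in at least four of five counted reactions. 14.9 kcal/mol less 1.9 kcal/mol leaves 13.0 kcal/mol; computed: 13.1 kcal/mol; the gap, 0.1 kcal/mol, lies inside the margin.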